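Take the drawn structures first, and look at what sits on the reacting atoms: `c1(oc([C@H]([C:8]#[CH:4])O)cc1)-c1c2ccccc2n(Cc2ccccc2)n1.c1c(OC)ccc(c1)[N:7]=[N+:9]=[N-:2]>>c12ccccc1c(-c1oc([C@@H](O)[c:8]3[n:2][n:9][n:7]([cH:4]3)-c3ccc(cc3)OC)cc1)nn2Cc1ccccc1`. In the substrate, C4 and C8 are joined by a triple bond. C4 carries a hydrogen, and C8 carries the carbinol carbon, which bears the hydroxyl group and the furan ring. In the anisyl azide, N7 carries the methoxy-substituted ring, N9 stands in the middle of the chain and N2 is the terminal nitrogen.

The drawing shows a cycloaddition of an azide to a terminal alkyne that gives the 1,4-triazole.

Which bonds have to form? C4-N7 forms, and so does C8-N2, closing the triazole ring of the product.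

What would you expect from these structures? The forecaster had the structures, the bonds that change, the method and what was asked, and no number. The forecaster reasoned that distortion would make up the barrier. The azide would have to bend, and the alkyne would have to bend at both carbons. The forecaster judged that neither partner would be strongly activated. It reasoned that dispersion between the anisyl ring and the large framework on the furan would lower the energy somewhat in the gas phase. And the two new bonds? The forecaster reasoned that the terminal nitrogen would be unhindered and would carry much of the azide's electron density. It thought the aryl-bearing nitrogen would have to rehybridise while keeping its conjugation with the ring. The forecaster expected C8-N2 to be the shorter forming bond at the transition state and C4-N7 the longer one. The source of energies and coordinates is a neural network potential named OrbMol v2. The potential was built to copy ωB97M-V/def2-TZVPD. Energies and geometries both include a correction from a small network taught on similar steps at the potential's target DFT level.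

Now look at the saddle point. How long are the forming bonds there? The optimised structure has 2.10 Å for C4-N7 and 2.14 Å for C8-N2 at the saddle. The forecast of 2.22 Å for C4-N7 proved 0.12 Å too long. As for the bond to the substituted carbon, the forecast of 2.05 Å for C8-N2 turned out 0.09 Å too short. For comparison, the product shows C4-N7 measuring 1.35 Å at the product end and C8-N2 measuring 1.36 Å at the path's product end.

You will want bond orders too. Wiberg bond orders and charges stem from GFN2-xTB. The calculation returns C4-N7 with a bond order of 0.27 in the transition state and C8-N2 with a bond order of 0.28. The same picture has C4-C8 with a bond order of 2.56, N7-N9 with a bond order of 1.43 and N9-N2 with a bond order of 2.07.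

What is the barrier, then? For the energies, counting starts at the separated molecules, with gas-phase electronic energy. The computation returns a 9.4 kcal/mol barrier. On the height, the blind forecast of 18.0 kcal/mol for the barrier ended up 8.6 kcal/mol too high. And where does the step end? The two sides stand apart by an energy of reaction of -75.4 kcal/mol, between the isolated, relaxed molecules of the two sides. The barrier is that of one starting conformer.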